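Start with the two alkenes as drawn. In `COC(=O)O[CH:8]=[CH2:5]` the vinyl carbon C8 carries the oxygen of a methyl carbonate, the methoxycarbonyloxy group. In `CN(C)C(=O)[CH:8]=[CH2:5]` the same carbon C8 carries the carbonyl carbon of a dimethylamide, the dimethylcarbamoyl group. C5 is a bare methylene end in both. The partner each time is methyl azide, `C[N:3]=[N+:4]=[N-:2]`. The two reactions are drawn as `C[N:3]=[N+:4]=[N-:2].COC(=O)O[CH:8]=[CH2:5]>>COC(=O)O[C@H:8]1[N:3](C)[N:4]=[N:2][CH2:5]1` and `C[N:3]=[N+:4]=[N-:2].CN(C)C(=O)[CH:8]=[CH2:5]>>CN(C)C(=O)[C@@H:8]1[N:3](C)[N:4]=[N:2][CH2:5]1`. N3, the nitrogen with the methyl group, closes onto C8, and the terminal nitrogen N2 closes onto C5. Those two new bonds make a ring of five atoms. The one difference between the reactions is the group on C8, and it stands directly on an atom that gains a bond.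

The forecaster reasoned that methyl azide would pair best with an alkene whose empty orbital is lowered and concentrated on the methylene carbon. It expected the dimethylcarbamoyl group to provide that through conjugation of its carbonyl with the double bond. The forecaster judged the methoxycarbonyloxy group to be a weak donor, since the carbonate carbonyl would drain the oxygen lone pair. It expected that alkene to end up neither rich nor poor in electrons, and it thought neither orbital pairing would improve much on plain ethylene. It expected a small repulsion from the oxygen lone pairs close to N3. The forecaster concluded that the dimethylcarbamoyl member would have the lower barrier, and it guessed a figure for the gap.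

The setting, unless another is named: electronic energy, ωB97M-V/def2-TZVP//B3LYP-D3(BJ)/def2-SVP, the gas phase, with a barrier measured from the separated molecules. On the order of the two barriers, the blind forecast that the dimethylcarbamoyl member would have the lower barrier holds: the barrier in electronic energy above the separated molecules at ωB97M-V/def2-TZVP//B3LYP-D3(BJ)/def2-SVP in the gas phase for the methoxycarbonyloxy member, 18.7 kcal/mol, is higher than that for the dimethylcarbamoyl member, 15.4 kcal/mol. The blind forecast of 2.0 kcal/mol for the gap by which the dimethylcarbamoyl member would lie below the other, both barriers taken in electronic energy above the separated molecules at ωB97M-V/def2-TZVP//B3LYP-D3(BJ)/def2-SVP in the gas phase, came out 1.3 kcal/mol too small, which counts as a hit. With the one change on C8, the barrier in electronic energy above the separated molecules at ωB97M-V/def2-TZVP//B3LYP-D3(BJ)/def2-SVP in the gas phase of the methoxycarbonyloxy member lies 3.3 kcal/mol above that of the dimethylcarbamoyl member.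

Now the two transition states. The charges are IAO charges and the bond orders are of Wiberg's kind, in the IAO basis, at B3LYP-D3(BJ)/def2-SVP. The transition state is early in both members. The two members are about the same in the mean share of their change in bond order that the two forming bonds have made, the charge on N3, the charge on N2 and the synchronicity, all at the transition state.

What a chemist wants to see next is what the group does at the atom that carries it. That atom is C8, and N3-C8 closes there. At C8, the charge on C8 at the transition state of the dimethylcarbamoyl member, -0.17 e, is more negative than that at the transition state of the methoxycarbonyloxy member, 0.08 e. Across the alkene, N2-C5 closes at the methylene end. At C5, the charge on C5 at the transition state of the dimethylcarbamoyl member, -0.25 e, is more positive than that at the transition state of the methoxycarbonyloxy member, -0.32 e.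

With both new bonds in place, the reaction energy in electronic energy between the separate, relaxed molecules of the two sides at ωB97M-V/def2-TZVP//B3LYP-D3(BJ)/def2-SVP in the gas phase for the methoxycarbonyloxy member, -36.3 kcal/mol, is lower than that for the dimethylcarbamoyl member, -30.6 kcal/mol. For the level that produced the geometries, the barrier in electronic energy above the separated molecules at B3LYP-D3(BJ)/def2-SVP in the gas phase for the methoxycarbonyloxy member, 12.4 kcal/mol, is higher than that for the dimethylcarbamoyl member, 9.8 kcal/mol.

Does the charge on C5 at the transition state go along with the barrier here?

In this pair the lower barrier in electronic energy above the separated molecules at ωB97M-V/def2-TZVP//B3LYP-D3(BJ)/def2-SVP in the gas phase goes with the less negative charge on C5 at the transition state.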